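Start with the groups at the reacting atoms, and keep the drawing in front of you: `C[C:7](=[O:9])[SiH2:3]c1ccc(C#N)cc1>>C[C:7][O:9][SiH2:3]c1ccc(C#N)cc1`. As drawn, from left to right, this step is a 1,2-shift of silicon from carbon to oxygen in an acylsilane. What do you see on the left? One neutral molecule, an acylsilane: C7 is the carbonyl carbon, with O9 doubly bonded to it, and it carries a methyl group and Si3 as well. And Si3 itself? It bears two hydrogens and a benzene ring, and that ring has a cyano group para to the silicon. What do you see on the right? Again one neutral molecule, an isomer of the first: a carbene, in which C7 is drawn with two bonds, one to its methyl group and one to O9. O9 stands between C7 and Si3, an oxygen bridge from the carbene carbon to the silicon. Which bond is new on the product side? Si3-O9 forms. Which one is gone? Si3-C7 breaks. What of the link between C7 and O9? It is there on both sides, and C7-O9 drops to a single bond. Look at C7 on the right once more: you find no hydrogen and no formal charge on it, and two of its valence electrons stand in no bond. In this class one molecule becomes another; the level is B3LYP-D3(BJ)/def2-SVP in the gas phase, for geometries and harmonic frequencies too; a reaction energy here is the product side's energy less the reactant side's, taken between the reactant and the product, each at its lowest located minimum; each species counts as an ideal gas at 1 atm, 298.15 K. This step's reaction energy: 33.0 kcal/mol in electronic energy, 32.4 kcal/mol in free energy; the correction is -0.6 kcal/mol. Leaving the class aside and counting all 14,077 computed steps in which one molecule becomes another, none larger than 26 non-hydrogen atoms, 0.0 kcal/mol is the median correction, and from -1.7 kcal/mol to +2.8 kcal/mol lie four in five; where no class is known, nothing is added to the electronic reaction energy; keep a margin of 2.8 kcal/mol. Narrowed to this class (105 counted steps) the median correction is -0.8 kcal/mol and four in five fall between -1.5 kcal/mol and -0.1 kcal/mol; this step lies inside that range. Knowing the class sharpens the estimate: take 0.8 kcal/mol off the electronic reaction energy of a further step to reach the one in free energy, margin 0.7 kcal/mol (how far that range reaches from its median); the two margins come from how far the corrections scatter; the error of the level itself is in neither. Worked on this step, the rule by the count of molecules keeps 33.0 kcal/mol; computed: 32.4 kcal/mol; 0.6 kcal/mol apart, inside the count's margin of 2.8 kcal/mol. The class's rule yields 33.0 kcal/mol less 0.8 kcal/mol, that is 32.2 kcal/mol, and leaves 0.2 kcal/mol to the computed 32.4 kcal/mol: inside the class's margin of 0.7 kcal/mol; of the two the class's rule lands nearer.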